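The groups beside the moving bond belong to a pyrrole ring and an imidazole ring, each with five members: `c1(n(Cc2ccc(-c3ccccc3-c3n[nH]nn3)cc2)[c:3]([c:1]([n:6]1)-[n:9]1[c:8](cc[c:7]1[Cl:4])[Cl:10])[C:2](=[O:5])O)CCC`. The pyrrole is attached through its nitrogen N9 to C1 of the imidazole, and the acid on C3 has as its other neighbour the ring nitrogen that holds a benzyl group. That benzyl group carries a second benzene ring bearing a tetrazole, and a propyl chain sits on the imidazole carbon between the two ring nitrogens. Around N9-C1, C8 bears a chlorine, C7 bears a chlorine, N6 is bare and C3 bears an acyl carbon. The step is the passage of two joined aromatic rings through a common plane. Going through the plane brings C7 past N6 and C8 past C3. Behind energies and geometries stands OrbMol v2 (a neural network potential).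

The forecaster began at the start of the motion and reasoned that the two chlorines would keep away from the acid and from the lone pair on N6, leaving the rings nearly perpendicular, with the acid perhaps leaning a little towards the pyrrole face. It saw no conjugation strong enough to compete with that arrangement. For the passage through the plane, it judged the main cost to be the chlorine on C8 driven into the acid carbon C2 and its oxygens, while the chlorine on C7 pressing on the lone pair of N6 seemed only a modest electrostatic penalty. It took relief from the two five-membered rings, whose substituents splay apart far more than those of six-membered rings, and supposed that the acid could rotate out of the imidazole plane while C1 and N9 bent in plane. Against that relief it weighed the benzyl group, which it thought limited how far the acid could give way, and the conjugation the acid would lose in doing so. Regained conjugation between the two rings, it reckoned, would repay little. Its conclusion was a substantial barrier, though not an extreme one.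

The calculation speaks to these judgements in turn. The measure is gas-phase electronic energy, from the starting form. It finds a climb of 20.6 kcal/mol to the saddle point. The path began from a single starting conformer. On the barrier the forecaster offered 18.0 kcal/mol, which is 2.6 kcal/mol too low. The potential was fitted to ωB97M-V with def2-TZVPD. The second minimum sits 2.9 kcal/mol above the first, which leaves 17.7 kcal/mol for the reverse step.

The geometry follows. The twist about N9-C1 reads 2° in the transition state, against about 75° in the first minimum and about 80° in the second minimum. The guess for the twist at the start, 84°, lay about 9° too wide. The torsion angle C7-N9-C1-C3 measures -179° in the transition structure. The contacts named in the forecast can be read directly. Where C7 passes N6, the nearest approach is Cl4···N6 at 2.86 Å. On the edge where C8 faces C3, the closest contact at the transition state is Cl10···C2 at 2.84 Å. The group joined through C3-C2 turns as well. N9-C1 reads 1.42 Å at the saddle point, against 1.40 Å in the first minimum and 1.40 Å in the second minimum. At the saddle point the angle N9-C1-N6 comes to 117°; it is 121° in the first minimum and 121° in the second minimum. One ring is symmetric about the axis in the drawing, so a turn in the opposite sense brings equivalent atoms together; it was not computed.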